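The groups around the reacting atoms can be read from `[c:6]1cc(ccc1N(C[CH:5]=[CH2:3])C(c1nc2c(s1)ccc(c2)Cl)=O)Cl>>[c:6]12cc(ccc2N(C[C@H:5]1[CH2:3])C(=O)c1sc2ccc(cc2n1)Cl)Cl`. On the left, C6 is a carbon of a benzene ring and carries the unpaired electron. Its ring neighbour bears the amide nitrogen, and a chlorine stands on the ring para to that nitrogen. The same nitrogen carries the allyl group, whose methylene carbon is joined to C5, and C5 is double-bonded to the terminal carbon C3. The amide carbonyl carbon bears a chlorinated benzothiazole ring. The step is a closure of a five-membered ring by an aryl radical at an allyl group. The bond C5-C6 forms, and C3-C5 drops to a single bond. In the product, C3 is a methylene group on C5 and carries the unpaired electron, outside the new ring. How close do C5 and C6 stand at the transition state, and how far has C3-C5 stretched there? The optimised structure shows C5-C6 of length 2.41 Å at the saddle point and a C3-C5 distance of 1.34 Å in the transition state. The reactant has C3-C5 at 1.32 Å at the path's reactant end. The product has a C5-C6 distance of 1.52 Å at the path's end and a C3-C5 distance of 1.48 Å at the product end. How high does the barrier lie, and where does the step end? The origin of coordinates and energies is OrbMol v2, a neural network potential. For the energies here, barriers count from the path's first minimum, as gas-phase free energy (298 K and 1 atm, low modes after Grimme). The computation shows a barrier that comes to 1.8 kcal/mol. For the balance of the step, it gives a -37.9 kcal/mol reaction energy from the first minimum to the last. One starting conformer underlies the barrier. The potential approximates ωB97M-V in def2-TZVPD.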